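`C[C:2]1(C)[C:4](=O)[O:7][C@@H:1]1c1ccc(C(F)(F)F)cc1`

What becomes of the bonds C2-C1, O7-C4, C2-C4 and C1-O7 in `C[C:2]1(C)[C:4](=O)[O:7][C@@H:1]1c1ccc(C(F)(F)F)cc1>>C[C:2](C)=[C:4]=O.FC(F)(F)c1ccc([CH:1]=[O:7])cc1`, and what does each of the four atoms at their ends bear?

As drawn, from left to right, this step is a [2+2] cycloreversion of a beta-lactone to a ketene and a carbonyl compound.

C2-C1 and O7-C4 break. C2-C4 rises to a double bond, and C1-O7 rises to a double bond. These four bonds make up the whole ring of the reactant `C[C:2]1(C)[C:4](=O)[O:7][C@@H:1]1c1ccc(C(F)(F)F)cc1`, a ring of four atoms, three of them carbon and one oxygen, running C1, C2, C4, O7 and back to C1. C2-C1 and O7-C4 share no atom, and C2-C4 and C1-O7 share no atom either.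

The four atoms differ in what they bear. C2 is a quaternary carbon: beyond its ring bonds to C1 and C4 it carries two methyl groups. C4 is the carbonyl carbon of the cyclic ester, with a double bond to an oxygen outside the ring and single bonds to C2 and O7. O7 is the ring oxygen and bears nothing beyond C4 and C1. C1 carries one hydrogen and a benzene ring, and that benzene ring has a trifluoromethyl group para to C1. C1 is the one stereocentre of the reactant. The bonds to the methyl groups, the hydrogen and the benzene ring stay as drawn.

Two molecules stand on the right. In the ketene `C[C:2](C)=[C:4]=O`, C2 has its two methyl groups and a double bond to C4, and C4 keeps its double bond to the outer oxygen. In the aldehyde `[O:7]=[CH:1]c1ccc(C(F)(F)F)cc1`, C1 has its hydrogen, its benzene ring and a double bond to O7, and this molecule has no stereocentre.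

B3LYP-D3(BJ)/def2-SVP, gas phase, for energies, geometries and harmonic frequencies alike; in this class one molecule passes through the saddle point, and both barriers count from the reactant at its lowest located minimum.

Vibrations keep half a quantum each even at absolute zero: the zero-point energy; its change on the way to the saddle point goes into the barrier.

In electronic energy 52.3 kcal/mol, with zero-point energy 49.0 kcal/mol: this reaction's correction comes to -3.3 kcal/mol.

Over 166 counted reactions of the class: a median of -3.0 kcal/mol, -3.5 kcal/mol to -2.6 kcal/mol for four in five.

What to try on a further reaction of the class: take off 3.0 kcal/mol, allow a margin of 0.5 kcal/mol; at least four cases in five stayed inside that.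

Here: 49.3 kcal/mol with the median correction, 49.0 kcal/mol by the calculation: 0.3 kcal/mol apart, inside the margin.

How often such an estimate holds was counted on some computed cases of the class; for further cases it may hold less often.

On the same geometries the more reliable ωB97M-V/def2-TZVP gives this step an electronic barrier of 60.5 kcal/mol.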